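`C[C:10](=[O:5])[C:4](c1cccnc1)=[C:8]=[O:9].CO[C:7]#[CH:1]>>CO[c:7]1[c:8](=[O:9])[c:4](-c2cccnc2)[c:10](C)[o:5][cH:1]1`

`CC(C)C[C:4]([C:10](C)=[O:5])=[C:8]=[O:9].CO[C:7]#[CH:1]>>CO[c:7]1[c:8](=[O:9])[c:4](CC(C)C)[c:10](C)[o:5][cH:1]1`

As drawn, from left to right, either reaction is a [4+2] cycloaddition of an alpha-oxoketene with an alkyne to a 4H-pyran-4-one.

Both reactions use the same alkyne and the same reacting framework in the other partner. The alkyne is terminal: C1 carries a hydrogen and C7 carries a methoxy group. The other partner is a ketene, with C8 double-bonded to O9 and to C4. C4 also carries an acetyl group, whose carbonyl is C10 and O5, with a methyl group on C10. In both reactions O5-C1 forms and C8-C7 forms, so the two ends of the alkyne join the two ends of the chain O5, C10, C4, C8. No bond is drawn as breaking. O5-C10 drops to a single bond, C4-C8 drops to a single bond, C10-C4 rises to a double bond, and the triple bond C1-C7 becomes a double bond.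

The one group that differs stands on C4. In the 3-pyridyl member it is a pyridine ring joined to C4 by a ring carbon. In the isobutyl member it is an isobutyl group joined to C4 by its methylene carbon. C4 takes part in neither new bond, and it stands next to C8, which gains the new bond to C7.

Each product holds a six-membered ring. The ring runs O5, C1, C7, C8, C4, C10 and back to O5. C8 is a ring ketone carrying O9, C7 keeps the methoxy group, C1 its hydrogen, C10 its methyl group, and C4 the group that differs.

No lower barrier is named where the two lie within 1.0 kcal/mol; for either member a barrier is the height above the separated molecules; every barrier below is computed at B3LYP-D3(BJ)/def2-SVP in the gas phase; one set of geometries, from B3LYP-D3(BJ)/def2-SVP, serves both kinds of energy, and the harmonic frequencies come from there too; a free energy here means 298.15 K and an ideal gas at 1 atm for every molecule; two freely moving molecules have become one body at the saddle point, which trades translation and rotation for vibration, and the free energy counts this trade where the electronic energy does not.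

In electronic energy the barrier is 19.1 kcal/mol for the 3-pyridyl member and 20.8 kcal/mol for the isobutyl member: the 3-pyridyl member has the lower barrier, by 1.7 kcal/mol.

In free energy the calculation gives 32.4 kcal/mol for the 3-pyridyl member and 35.1 kcal/mol for the isobutyl member: the two lie 2.7 kcal/mol apart, and the 3-pyridyl member has the lower barrier.

With the change of the kind of energy the 3-pyridyl member's barrier moves by +13.3 kcal/mol and the isobutyl member's by +14.3 kcal/mol; taken as the isobutyl member's barrier less the 3-pyridyl member's, the gap is +1.7 kcal/mol in electronic energy and +2.7 kcal/mol in free energy, a move of 1.0 kcal/mol.

Across 299 counted pairs of 216 reactions in this class, the same change of the kind of energy moves a barrier by 12.7 kcal/mol in the median and a pair's gap by 0.5 kcal/mol, sizes without sign; eight of ten gaps move by 0.8 kcal/mol or less; among the 196 pairs with a called gap in electronic energy the order is the same in free energy for 170, the other way round for none and too close to call for 26; the count takes in this pair too.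

Should a further pair of this class come up, the estimate of the gap in free energy is the gap in electronic energy, to within 0.8 kcal/mol in eight cases of ten; the barriers themselves move at least twice as far: 12.7 kcal/mol in the median against 0.5 kcal/mol; what is counted is what the change of the kind of energy does to a pair's gap, not the error of the harmonic treatment.

Worked on this pair: a move of 1.0 kcal/mol, beyond the allowance of 0.8 kcal/mol; the pair's order holds: the 3-pyridyl member has the lower barrier in electronic energy and in free energy.

How often such an estimate holds was counted on some computed cases of the class; for further cases it may hold less often.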